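How far does the barrier of this ring closure move when I change the ring on the alkyne's methylene group, and what else changes with it?

Start with the bonds, which you can read from the labelled reaction of the 3-furyl member, `C[CH:4]=[N+:9]=[N-:5].c1cc(C[C:2]#[CH:7])co1>>C[C@@H:4]1[N:9]=[N:5][C:2](Cc2ccoc2)=[CH:7]1`. C4-C7 forms and N5-C2 forms. C4-N9 drops to a single bond, and C7-C2, drawn triple in the alkyne, is drawn double in the product. No atom leaves. All six members make these bonds with these labels, and in each of them the reacting atoms form a ring of five atoms at the transition state.

The diazo molecule `C[CH:4]=[N+:9]=[N-:5]` is common to the whole series, with C4, N9 and N5 as its chain of three atoms and a methyl group on C4. What varies is the alkyne. In `[CH:7]#[C:2]Cc1ccoc1`, C2 carries a methylene group, and that methylene group carries the varied ring. The variation therefore sits one carbon away from C2, outside the ring that closes.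

Now group the members by what is drawn. Three have a halogen on a benzene ring: the 2-chlorophenyl member `C#CCc1ccccc1Cl` has chlorine one bond from the attachment carbon, the 3-chlorophenyl member has it two bonds away, and the 4-fluorophenyl member has fluorine three bonds away. Two have a ring nitrogen bonded directly to the attachment carbon: the 2-pyridyl member `C#CCc1ccccn1` and the oxazol-2-yl member `C#CCc1ncco1`, which also has a ring oxygen on that carbon. The 3-furyl member has its ring oxygen two bonds from the attachment carbon. The 3-furyl and oxazol-2-yl rings have five atoms, and the other four have six.

How high is each barrier? One note before the energies: what follows is electronic energy at ωB97M-V/def2-TZVP on geometries from B3LYP-D3(BJ)/def2-SVP in the gas phase, with each barrier counted from the separated molecules, wherever nothing else is named. Begin with the 3-furyl ring and the chlorine placed one bond from the attachment carbon: the barrier in electronic energy above the separated molecules at ωB97M-V/def2-TZVP//B3LYP-D3(BJ)/def2-SVP in the gas phase for the 3-furyl member, 14.1 kcal/mol, and that for the 2-chlorophenyl member, 14.7 kcal/mol, are about the same. Next come the two remaining halogen members: the barrier in electronic energy above the separated molecules at ωB97M-V/def2-TZVP//B3LYP-D3(BJ)/def2-SVP in the gas phase for the 3-chlorophenyl member, 13.9 kcal/mol, and that for the 4-fluorophenyl member, 14.3 kcal/mol, are about the same. The two members with nitrogen on the attachment carbon stand side by side as well: the barrier in electronic energy above the separated molecules at ωB97M-V/def2-TZVP//B3LYP-D3(BJ)/def2-SVP in the gas phase for the oxazol-2-yl member, 13.3 kcal/mol, is lower than that for the 2-pyridyl member, 14.5 kcal/mol. Across all six, the calculation finds a range of 1.4 kcal/mol between the lowest and the highest value of the barrier in electronic energy above the separated molecules at ωB97M-V/def2-TZVP//B3LYP-D3(BJ)/def2-SVP in the gas phase in the series.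

Does the reaction energy change from member to member along with the barrier? The ring closure comes with a reaction energy of -60.9 kcal/mol in electronic energy between the separate, relaxed molecules of the two sides at ωB97M-V/def2-TZVP//B3LYP-D3(BJ)/def2-SVP in the gas phase for the 3-furyl member, and beside it stands a reaction energy of -60.0 kcal/mol in electronic energy between the separate, relaxed molecules of the two sides at ωB97M-V/def2-TZVP//B3LYP-D3(BJ)/def2-SVP in the gas phase for the 2-chlorophenyl member. The two remaining halogen members show a reaction energy of -60.6 kcal/mol in electronic energy between the separate, relaxed molecules of the two sides at ωB97M-V/def2-TZVP//B3LYP-D3(BJ)/def2-SVP in the gas phase for the 3-chlorophenyl member and a reaction energy of -60.6 kcal/mol in electronic energy between the separate, relaxed molecules of the two sides at ωB97M-V/def2-TZVP//B3LYP-D3(BJ)/def2-SVP in the gas phase for the 4-fluorophenyl member. The pair with nitrogen on the attachment carbon has a reaction energy of -59.4 kcal/mol in electronic energy between the separate, relaxed molecules of the two sides at ωB97M-V/def2-TZVP//B3LYP-D3(BJ)/def2-SVP in the gas phase for the 2-pyridyl member and a reaction energy of -61.0 kcal/mol in electronic energy between the separate, relaxed molecules of the two sides at ωB97M-V/def2-TZVP//B3LYP-D3(BJ)/def2-SVP in the gas phase for the oxazol-2-yl member.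

How far have the two new bonds come when the barrier is crossed? Bond orders are Wiberg bond orders in the IAO basis, at B3LYP-D3(BJ)/def2-SVP. The transition state is early in all six members. C4-C7 stands at 29% of its change in bond order at the transition state of the oxazol-2-yl member, and N5-C2 stands at 20% of its change in bond order. Its partner in the last comparison reads this way: C4-C7 stands at 30% of its change in bond order at the transition state of the 2-pyridyl member, and N5-C2 stands at 21% of its change in bond order. Among the halogen members, on average the two forming bonds stand at 24% of their change in bond order at the transition state of the 2-chlorophenyl member, on average the two forming bonds stand at 25% of their change in bond order at the transition state of the 3-chlorophenyl member, and on average the two forming bonds stand at 25% of their change in bond order at the transition state of the 4-fluorophenyl member.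

How long is the forming C4-C7 bond at the saddle point? The optimised structures have C4-C7 at 2.25 Å at the transition state of the 3-furyl member, C4-C7 at 2.25 Å at the transition state of the 2-chlorophenyl member and C4-C7 at 2.23 Å at the transition state of the 3-chlorophenyl member. The other three have C4-C7 at 2.24 Å at the transition state of the 4-fluorophenyl member, C4-C7 at 2.22 Å at the transition state of the 2-pyridyl member and C4-C7 at 2.24 Å at the transition state of the oxazol-2-yl member.

And how evenly do the two new bonds change? The calculation has a synchronicity of 0.83 at the transition state of the 3-furyl member, a synchronicity of 0.83 at the transition state of the 2-chlorophenyl member and a synchronicity of 0.82 at the transition state of the 3-chlorophenyl member. For the remaining three it has a synchronicity of 0.83 at the transition state of the 4-fluorophenyl member, a synchronicity of 0.82 at the transition state of the 2-pyridyl member and a synchronicity of 0.83 at the transition state of the oxazol-2-yl member.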